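In `CC(C)/[CH:7]=[S+:1]/[O-:8].C[C:9]#[C:3]c1ccoc1>>CC(C)[C@H:7]1[S:1][O:8][C:3](c2ccoc2)=[C:9]1C` two bonds have to be made, C7-C9 and O8-C3. Two further bonds change as drawn: C7-S1 drops to a single bond, and C9-C3 drops to a double bond. No bond has to be broken outright. The partner `CC(C)/[CH:7]=[S+:1]/[O-:8]` holds a chain of three heavy atoms, C7, S1 and O8. C7 carries an isopropyl group and one hydrogen and is double-bonded to S1. S1 bears a formal positive charge, and O8, bonded to S1 alone, bears a formal negative charge. The alkyne `C[C:9]#[C:3]c1ccoc1` offers two carbons: C9 with a methyl group, and C3 with a furan ring, joined through a ring carbon that does not touch the ring oxygen. No atom of that furan ring is among the atoms whose bonds change. The two ends of the chain, C7 and O8, take up the two carbons of the alkyne: C7 bonds to C9, and O8 bonds to C3. So a five-membered ring closes in `C[C:9]1=[C:3](c2ccoc2)[O:8][S:1][C@@H:7]1C(C)C`, running C7, S1, O8, C3, C9 and back to C7. S1 and O8 stay neighbours in that ring; S1 has single bonds to C7 and O8, and neither atom bears a formal charge. C7 is a stereocentre with hydrogen, the isopropyl group, S1 and C9 as its four substituents. C3 and C9 are the two carbons of the ring double bond: C3 holds O8 and the furan ring, and C9 holds C7 and the methyl group. The calculation locates one saddle point for this change, and at it the reacting atoms form a ring of five atoms. How high does that saddle point stand, and how far does the figure differ from one setting to another?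

No structure was relaxed in a solvent: each number there rests on single points at the gas-phase geometries and is set against the gas phase; energies are electronic, at B3LYP-D3(BJ)/def2-SVP, the barrier counted from the complex of the two partners; 0.5 kcal/mol or less counts as about the same. The calculation finds a barrier of 21.4 kcal/mol in the gas phase for this ring closure. In acetonitrile the conductor-like model raises the barrier by 1.4 kcal/mol and SMD raises it by 1.2 kcal/mol. In toluene the conductor-like model raises the barrier by 0.7 kcal/mol and SMD raises it by 0.6 kcal/mol. In the conductor-like model the barrier comes out 0.7 kcal/mol higher in acetonitrile than in toluene. The charges are IAO charges. The labelled atoms are C7, S1 and O8 of the first partner and C9 and C3 of the alkyne; at them C7-C9 and O8-C3 form, C7-S1 drops to a single bond, C9-C3 drops to a double bond, and S1-O8 is drawn as a single bond on both sides. The labelled atoms bear 0.40 e less charge, whatever its sign, at the transition state than at the reactant end of the path. In every 100 steps computed alike whose labelled atoms bear over 0.10 e less charge, signs aside, at the transition state, acetonitrile in the conductor-like model lowers the barrier in 31, raises it in 34 and leaves it about the same in 35: this step belongs to the 34 with the higher barrier; in SMD acetonitrile raises this step's barrier.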